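In `CC[C:8]#[N+:3][N-:4]C.COB(OC)[C:7]#[CH:1]>>CC[c:8]1[n:3][n:4](C)[c:7](B(OC)OC)[cH:1]1`, the bonds to be made are C8-C1 and N4-C7, and the bonds to be given up are the triple bonds C8-N3 and C1-C7. The step drawn here, read from left to right, is a 1,3-dipolar cycloaddition of a nitrile imine to an alkyne. The nitrile imine, `CC[C:8]#[N+:3][N-:4]C`, is an open chain with an ethyl group on C8, the formal positive charge on N3, and both the formal negative charge and a methyl group on N4. The alkyne, `COB(OC)[C:7]#[CH:1]`, ends in C1, which bears one hydrogen; its other carbon, C7, bears a boron atom with two methoxy groups. The product is one neutral molecule, `CC[c:8]1[n:3][n:4](C)[c:7](B(OC)OC)[cH:1]1`, a pyrazole: a five-membered ring with two adjacent nitrogen atoms. C8-C1 is a new bond between the ethyl-bearing carbon and the hydrogen-bearing alkyne carbon. N4-C7 is a new bond between the methyl-bearing nitrogen and the boron-bearing carbon. In the product, C7 is bonded to N4, C1 and the boron atom, and C8 is bonded to N3, C1 and the ethyl group. The ring nitrogen N3 carries no substituent, and the formal charges of the nitrile imine are gone. Electronic energies in the gas phase are used throughout; only the level of the energy changes: the geometries are those of B3LYP-D3(BJ)/def2-SVP; a reaction energy is the difference between the separate, relaxed molecules of the two sides. For this step the calculation gives a reaction energy of -101.6 kcal/mol at B3LYP/def2-SVP and of -109.2 kcal/mol at B3LYP-D3(BJ)/def2-SVP; the shift is -7.6 kcal/mol. For this class (384 counted steps), the shift has a median of -7.7 kcal/mol, eight of ten from -9.7 kcal/mol to -5.3 kcal/mol; among those counted, this step lies inside that span. With a further step of this class in hand, the class's rule gives its reaction energy at B3LYP-D3(BJ)/def2-SVP as the one at B3LYP/def2-SVP less 7.7 kcal/mol, allowing 2.4 kcal/mol, that span's farthest reach from its median; such a margin covers the move from one level to the other and says nothing of the error left at the second. This step by the rule: -101.6 kcal/mol less 7.7 kcal/mol comes to -109.3 kcal/mol; the value computed at B3LYP-D3(BJ)/def2-SVP is -109.2 kcal/mol; 0.1 kcal/mol apart, inside the margin.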